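Problem. A three-membered ring opens while a hydrogen shifts: `C[C:5]1(O)[N:8]=[C:3]1[CH2:7]C>>C/[C:5](O)=[N:8]\[CH:3]=[CH:7]\C`. How high is the barrier, and what kind of transition state does the step have? The convention for the answer: the level is B3LYP-D3/TZVP in the gas phase and the energies are given in electronic energy, unless something else is named; a barrier is counted from the reactant as the data set optimised it on its own. The energies are the RGD1 data set's own, at B3LYP-D3/TZVP; the set assigned the saddle point to this reaction with a trained classifier and reports no path followed from it at a DFT level; bond orders and charges are ours, at B3LYP-D3(BJ)/def2-SVP on the data set's geometries. The data set lists this step in the opposite direction: the side told here as the reactant is the one that it lists as the product, and the barrier told here is counted from the data set's own energies of the saddle point and of that side.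

Solution. Read the drawn structures side by side. In the reactant `C[CH2:7][C:3]1=[N:8][C:5]1(C)O` the ring is made of C5, N8 and C3. C5 carries a methyl group and a hydroxyl group, C3 is doubly bonded to N8, and C3 carries the side chain through C7, which holds H7. In the product `C/[CH:7]=[CH:3]/[N:8]=[C:5](\C)O` there is no ring. C5-C3 breaks, C7-H7 breaks and C3-H7 forms. On the drawing, C5-N8 rises to a double bond, C7-C3 rises to a double bond, and C3-N8 drops to a single bond. The hydrogen changes its place between two neighbouring carbons, and the chain that results has its two double bonds joined through N8.

A solver has three questions. How far has the ring bond opened at the saddle point? How far has the hydrogen gone? What does all this cost?

The forecaster reasoned that breaking the ring bond alone would leave an electron-deficient site at N8 and C3, and that the hydrogen shift would feed electrons into it. It reasoned that the hydroxyl oxygen could support the positive character growing on C5 as the ring bond stretches. The forecaster pictured a saddle point with the ring bond well stretched, and it thought that the hydrogen would have moved only part of its distance from C7. The forecaster judged that a hydrogen shift between neighbours coupled to the cleavage of a single bond should be costly. It also thought that ring opening and the new conjugated chain should make the product much the more stable side.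

Now the geometry. The calculation gives a saddle point with C7-H7 at 1.60 Å and C5-C3 at 1.54 Å and C3-H7 at 1.19 Å at the transition state. On the ring bond: the forecast of 2.05 Å for C5-C3 came out 0.51 Å too long. On the bond from C7 to the hydrogen: the forecast of 1.35 Å for C7-H7 came out 0.25 Å too short.

Lengths alone do not say how much bonding is left. For that, by bond order is meant the Wiberg bond order in the IAO basis, by charge the IAO charge, at B3LYP-D3(BJ)/def2-SVP on the data set's geometries. The calculation gives a C7-H7 bond order of 0.26 at the transition state and a C3-H7 bond order of 0.60. For the ring bond it gives a C5-C3 bond order of 0.77. Expressed as shares of each bond's own change: C7-H7 stands at 72% of its change in bond order, and C5-C3 stands at 21% of its change in bond order. For the new bond to hydrogen, C3-H7 stands at 64% of its change in bond order. Setting hydrogen against ring: at the transition state, C7-H7 is further along than C5-C3, and at the transition state, C5-C3 is less advanced than C3-H7.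

What kind of transition state is it, then? The calculation answers with an average: on average the three forming and breaking bonds stand at 52% of their change in bond order at the transition state. This is a central transition state.

The charges speak to the question of positive character on the ring carbon. The calculation gives C5 with a charge of 0.37 e at the transition state and H7 with a charge of 0.22 e.

Last, the energies. For the climb the calculation gives a barrier in electronic energy at B3LYP-D3/TZVP in the gas phase (above the reactant as the data set optimised it on its own) that comes to 67.3 kcal/mol. On the barrier: the blind forecast of 41.0 kcal/mol for the barrier in electronic energy at B3LYP-D3/TZVP in the gas phase (above the reactant as the data set optimised it on its own) came out 26.3 kcal/mol too low. For the balance of the two sides the calculation gives a -21.6 kcal/mol reaction energy in electronic energy at B3LYP-D3/TZVP in the gas phase (between the molecules of the two sides, each as the data set optimised it on its own). For the way back it gives a reverse barrier in electronic energy at B3LYP-D3/TZVP in the gas phase (above the product as the data set optimised it on its own) that comes to 88.9 kcal/mol.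

Answer: a barrier of 67.3 kcal/mol in electronic energy at B3LYP-D3/TZVP in the gas phase (above the reactant as the data set optimised it on its own); a central transition state.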